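`CC[N-:7]/[N+:3](C)=[N:6]/C.C[C:2]#[CH:8]`

An ethyl group sits on N7, a methyl group on each of N3, N6 and C2, and a hydrogen on C8, in the step drawn as `CC[N-:7]/[N+:3](C)=[N:6]/C.C[C:2]#[CH:8]>>CC[N:7]1[N:3](C)[N:6](C)[C:2](C)=[CH:8]1`. The step drawn here, read from left to right, is a 1,3-dipolar cycloaddition of an azimine to an alkyne.

What are the molecules on the left? The azimine is a chain of three nitrogens, N7, N3 and N6, with a formal negative charge on N7, a formal positive charge on N3 and a double bond between N3 and N6. Its partner is propyne, with a triple bond between C2 and C8; C2 is the carbon that bears the methyl group, and C8 is the alkyne end that bears the hydrogen.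

What stands on the right? One molecule, a five-membered ring of N7, N3, N6, C2 and C8, with no formal charge on any atom.

Which bonds are new, and which are gone? N6-C2 forms, joining a nitrogen and a carbon that each carry a methyl group. N7-C8 forms, joining the ethyl-bearing nitrogen to the hydrogen-bearing carbon. N6-N3 drops to a single bond, and C2-C8 drops to a double bond. No pair of atoms bonded on the left is parted on the right.

All energies are electronic energies in the gas phase; by reaction energy is meant the difference between the separate, relaxed molecules of the two sides; both levels are run on one set of geometries, from B3LYP-D3(BJ)/def2-SVP. For this step the calculation gives a reaction energy of -51.1 kcal/mol at M06-2X/def2-TZVP and of -53.5 kcal/mol at ωB97M-V/def2-TZVP; that is a shift of -2.4 kcal/mol. For this class (413 counted steps), the shift has its median at -2.8 kcal/mol; -3.7 kcal/mol to -1.8 kcal/mol holds eight of ten; this step, one of those counted, lies inside that span. For a further step in this class, the estimate of the reaction energy at ωB97M-V/def2-TZVP is the value at M06-2X/def2-TZVP less 2.8 kcal/mol, usually to within 1.0 kcal/mol, that span's farthest reach from its median; it is the shift's spread that the margin measures: how near either level comes to the true value is another matter. Applied to this step, the rule turns -51.1 kcal/mol into -53.9 kcal/mol (less 2.8 kcal/mol); the value computed at ωB97M-V/def2-TZVP is -53.5 kcal/mol, 0.4 kcal/mol away, inside the margin.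

How often such an estimate holds was counted on some computed cases of the class; for further cases it may hold less often.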